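`O=[C:9]=[C:4](F)F.COC(=O)[C:7]#[C:6]C(C)(C)C`

Let us start with what the drawing gives us. On the left stands a ketene. Its C9 carries the oxygen and is doubly bonded to C4, and C4 carries two fluorines. Beside it stands an alkyne. One end of its triple bond, C7, carries the ester group, and the other end, C6, carries a tert-butyl group. So all four reacting carbons are spoken for, and we can tell them apart at a glance by what they carry.

Written out, the reaction is `O=[C:9]=[C:4](F)F.COC(=O)[C:7]#[C:6]C(C)(C)C>>COC(=O)[C:7]1=[C:6](C(C)(C)C)[C:9](=O)[C:4]1(F)F`.

As drawn, from left to right, this step is a [2+2] cycloaddition of a ketene with an alkyne to a cyclobutenone.

Now we read the labels across the arrow. C4 ends up joined to C7 and C9 ends up joined to C6, so a ring closes. These are the two bonds that form, C4-C7 and C9-C6. C4-C9 drops to a single bond. C6-C7 stands as a triple bond on the left of the arrow and as a double bond on the right. The product has a four-membered ring. C9 keeps its oxygen, C4 keeps both fluorines, the ester group stays on C7 and the tert-butyl group stays on C6.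

When we speak of how far a bond has come, the bond orders are of Wiberg's kind, in the IAO basis and the charges are IAO charges. For the energies, what follows is electronic energy at B3LYP-D3(BJ)/def2-SVP in the gas phase, with each barrier counted from the complex of the two partners, wherever nothing else is named.

Where on the way does the transition state lie? 17% of the stretch of the path in which the bonds change lies before the transition state.

How far along are the two forming bonds at that saddle point? At the transition state the two forming bonds stand, on average, at 21% of their change in bond order; under 40% counts as early and over 60% as late, so it is early; the per cent of the stretch measures something else, the place on the way.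

And how high is it? The climb comes out as a 10.5 kcal/mol barrier in electronic energy above the complex of the two partners at B3LYP-D3(BJ)/def2-SVP in the gas phase. Beside it stands a 12.1 kcal/mol barrier in electronic energy above the complex of the two partners at ωB97M-V/def2-TZVP//B3LYP-D3(BJ)/def2-SVP in the gas phase.

Let us keep our eyes on C9 and C6, and on C4 and C7, as we walk on. 25% of the way along the stretch of the path in which the bonds change, the electronic energy at B3LYP-D3(BJ)/def2-SVP in the gas phase lies 9.0 kcal/mol above the complex of the two partners; C4-C7 measures 2.68 Å (bond order 0.17), C9-C6 measures 1.70 Å (0.60).

Do C4-C7 and C9-C6 change together or one after the other? Along the path C9-C6 changes before C4-C7. On the board we can mark each bond separately. C9-C6 reaches half of its change at 22% of the stretch of the path in which the bonds change, and C4-C7 reaches half of its change at 69% of that stretch. Along the path the bonds change in one stage.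

We turn once more to the pairs C4, C7 and C9, C6. 99% of the way along the stretch of the path in which the bonds change, the electronic energy at B3LYP-D3(BJ)/def2-SVP in the gas phase lies 29.5 kcal/mol below the complex of the two partners; C4-C7 measures 1.66 Å (bond order 0.88), C9-C6 measures 1.49 Å (0.97).

From the point at 99% of that stretch the energy has 38.0 kcal/mol yet to fall to the minimum at the product end of the path.

The step as a whole carries a -67.5 kcal/mol reaction energy in electronic energy between the minima at the two ends of the path at B3LYP-D3(BJ)/def2-SVP in the gas phase.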